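`C1C[N+:2]([O-:8])=[CH:7]C1.COCC[C:6]#[CH:9]`

Notes for later. Start with the groups around the reacting atoms. On the left is a five-membered ring made of N2, C7 and three methylene groups. N2 carries O8 and a formal plus charge, O8 carries a formal minus charge, and N2 is double-bonded to C7. C7 has one hydrogen and one ring methylene beside it, and N2 has the other ring methylene. The partner is a terminal alkyne. C9 is the end carbon with its one hydrogen, and C6 carries a methoxyethyl chain.

The whole step as drawn: `C1C[N+:2]([O-:8])=[CH:7]C1.COCC[C:6]#[CH:9]>>COCC[C:6]1=[CH:9][O:8][N:2]2CCC[C@H:7]21`.

The step drawn here, read from left to right, is a 1,3-dipolar cycloaddition of a nitrone to an alkyne.

Reading across the arrow, two bonds form, C7-C6 and O8-C9. C7-N2 drops to a single bond. C6-C9 is drawn triple on the left and double on the right. O8 ends up between N2 and C9, and C6 ends up between C7 and C9, so a new five-membered ring closes from C6, C9, O8, N2 and C7. It shares C7-N2 with the old ring. C7 now has four different neighbours and is drawn with a defined configuration, and the methoxyethyl chain stays on C6, now a ring carbon next to C7.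

Conventions, before any numbers. What follows is electronic energy at B3LYP-D3(BJ)/def2-SVP in the gas phase, with each barrier counted from the complex of the two partners, wherever nothing else is named. By bond order is meant the Wiberg bond order in the IAO basis.

Now along the path from the reactant end, with two atom pairs in view: C7 with C6, and O8 with C9. Where does the transition state lie? In the calculation, 42% of the stretch of the path in which the bonds change lies before the transition state. Look at the same two pairs at that spot: once 42% of the stretch of the path in which the bonds change lies behind, the electronic energy at B3LYP-D3(BJ)/def2-SVP in the gas phase has come to 17.5 kcal/mol above the complex of the two partners; C7-C6 measures 2.20 Å (bond order 0.34), O8-C9 measures 2.06 Å (0.35). How high is the barrier? The saddle point gives a barrier of 17.5 kcal/mol in electronic energy above the complex of the two partners at B3LYP-D3(BJ)/def2-SVP in the gas phase. Next to it comes a barrier of 20.7 kcal/mol in electronic energy above the complex of the two partners at ωB97M-V/def2-TZVP//B3LYP-D3(BJ)/def2-SVP in the gas phase. How far have the two forming bonds come at the transition state? The two forming bonds have made 33% of their change in bond order at the transition state, on average: by that measure (under 40% early, over 60% late) it is early; where it lies on the way, in per cent of the stretch, is another measure. Along the path the bonds change in one stage.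

Then C7-C6 and O8-C9 once more: once 96% of the stretch of the path in which the bonds change lies behind, the electronic energy at B3LYP-D3(BJ)/def2-SVP in the gas phase has come to 26.1 kcal/mol below the complex of the two partners; C7-C6 measures 1.61 Å (bond order 0.93), O8-C9 measures 1.45 Å (0.99). The path goes on beyond the point at 96% of that stretch: the energy there is still 15.0 kcal/mol above the minimum at the product end of the path. The step has a reaction energy of -41.1 kcal/mol in electronic energy between the minima at the two ends of the path at B3LYP-D3(BJ)/def2-SVP in the gas phase.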